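In `C[C:8]1=[CH:6][CH2:7][CH:9]=[C:11](Oc2ccccc2)[CH2:10]1>>C[c:8]1[cH:6][cH:7][cH:9][c:11](Oc2ccccc2)[cH:10]1.[H][H]`, the methylene carbon C10 stands between C8, which carries a methyl group, and C11, which carries a phenoxy group through its oxygen, while the methylene carbon C7 stands between C6 and C9, each of which bears one hydrogen. The step drawn here, read from left to right, is a loss of dihydrogen from a cyclohexa-1,4-diene to an arene. The six-membered ring of `C[C:8]1=[CH:6][CH2:7][CH:9]=[C:11](Oc2ccccc2)[CH2:10]1` holds two double bonds, C6-C8 and C11-C9. C7 and C10 lie opposite each other across this ring, and the path from one to the other runs through C6 and C8 on one side and through C9 and C11 on the other. One hydrogen goes from each methylene carbon: the bonds H7-C7 and C10-H10 break, H7-H10 forms, and the pair leaves as `[H][H]`. New in `C[c:8]1[cH:6][cH:7][cH:9][c:11](Oc2ccccc2)[cH:10]1` is the benzene ring, in which C7 and C10 each now bear one hydrogen. The ring bonds C7-C6, C7-C9, C8-C10 and C10-C11, drawn single in the reactant, are bonds of that benzene ring in the product. Electronic energies in the gas phase, barriers from the reactant at its lowest located minimum; both levels on geometries from B3LYP-D3(BJ)/def2-SVP. +0.8 kcal/mol: by so much this step's barrier moves from B3LYP-D3(BJ)/def2-SVP, 48.3 kcal/mol, to B3LYP-D3(BJ)/def2-TZVP, 49.1 kcal/mol. That move has a median of +0.4 kcal/mol in its class (100 steps computed alike) and runs from +0.2 kcal/mol to +0.6 kcal/mol in eight of ten: this step lies over the upper end of that span. For a next step of this class computed alike, add the class's median to its barrier at B3LYP-D3(BJ)/def2-SVP and allow 0.2 kcal/mol either way for the barrier at B3LYP-D3(BJ)/def2-TZVP: eight of ten or more of the counted steps lay inside. With nothing added this step's barriers at B3LYP-D3(BJ)/def2-SVP and at B3LYP-D3(BJ)/def2-TZVP lie 0.8 kcal/mol apart; once the median is added the distance is 0.4 kcal/mol (the sum: 48.7 kcal/mol): outside the allowance. This step is itself among the 100 steps counted.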